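Exam question: trace the step `CC(C)(C)C[CH:6]=[O+:8][BH-:9](C)C>>CC(C)(C)C[CH2:6][O:8][B:9](C)C` along its path from the reactant end to the product end and state its barrier.

The bond H9-C6 has to be made and the bond B9-H9 has to be broken. H9 is the one atom that changes partner: it sits on B9 in the reactant and on C6 in the product. The step drawn here, read from left to right, is a hydride shift from boron to carbon in the Lewis adduct of a borane and a carbonyl compound.

In the reactant `C[BH-:9](C)[O+:8]=[CH:6]CC(C)(C)C`, C6 is bonded to a methylene carbon, to one hydrogen and, by a double bond, to O8. That methylene carbon carries a tert-butyl group. O8 bears a formal positive charge and is bonded to B9, which bears a formal negative charge and holds two methyl groups and H9. In the product `C[B:9](C)[O:8][CH2:6]CC(C)(C)C`, C6 is a methylene group with the former H9 as one of its two hydrogens. B9 holds two methyl groups and O8, and neither O8 nor B9 bears a formal charge. C6-O8 drops to a single bond.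

The drawn structures name the atoms involved. They leave open the place of the transition state on the path, the height of the barrier and the state of the bonds at H9 along the way.

For the energies, barriers are counted from the minimum at the reactant end of the path; unless something else is named they are given in electronic energy, in the gas phase, at B3LYP-D3(BJ)/def2-SVP. For the bonds, the bond orders are of Wiberg's kind, in the IAO basis. The path has a single stage.

Where on the path does the transition state lie? The transition state comes at 20% of the stretch of the path in which the bonds change. How high is the barrier to that transition state? The climb comes out as a barrier in electronic energy above the minimum at the reactant end of the path at B3LYP-D3(BJ)/def2-SVP in the gas phase that comes to 13.0 kcal/mol. Beside it stands a barrier in electronic energy above the minimum at the reactant end of the path at ωB97M-V/def2-TZVP//B3LYP-D3(BJ)/def2-SVP in the gas phase that comes to 12.7 kcal/mol. What share of their change in bond order have the two bonds at H9 made at the transition state? The two forming and breaking bonds have made 13% of their change in bond order at the transition state, on average: by that measure (under 40% early, over 60% late) it is early; where it lies on the way, in per cent of the stretch, is another measure.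

The atoms to look at on the descent are C6, H9 and B9. At 48% of the stretch of the path in which the bonds change the electronic energy at B3LYP-D3(BJ)/def2-SVP in the gas phase is 6.5 kcal/mol above the minimum at the reactant end of the path, with H9-C6 at 1.50 Å (bond order 0.38), B9-H9 at 1.36 Å (0.49). The same atoms come up again, H9 with C6 on one side and B9 on the other. At 94% of that stretch the energy is -21.3 kcal/mol, with H9-C6 at 1.12 Å (bond order 0.87), B9-H9 at 1.92 Å (0.05).

At 94% of that stretch the path is not yet at its end: the energy there lies 21.8 kcal/mol above the minimum at the product end of the path. The calculation gives a reaction energy in electronic energy between the minima at the two ends of the path at B3LYP-D3(BJ)/def2-SVP in the gas phase that comes to -43.1 kcal/mol.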